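`Fc1cc(F)cc(/[CH:3]=[CH:4]/[O:1][CH2:2][CH:7]=[CH2:8])c1`

Let us draw the ring of atoms in which the bonds change: O1, C2, C7, C8, C3 and C4. In the reactant `Fc1cc(F)cc(/[CH:3]=[CH:4]/[O:1][CH2:2][CH:7]=[CH2:8])c1` these atoms make an open chain, with the allyl group attached to O1 through C2 and the difluorophenyl ring attached to C3. To reach the aldehyde `Fc1cc(F)cc([C@H:3]([CH2:8][CH:7]=[CH2:2])[CH:4]=[O:1])c1`, C3-C8 forms and O1-C2 breaks. Around them, C4-O1 rises to a double bond, C2-C7 rises to a double bond, C3-C4 drops to a single bond and C7-C8 drops to a single bond. At the saddle point the reacting atoms form a ring of six atoms, and the calculation finds it in a boat shape.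

We now want an energy for this, and we state our convention beforehand: what follows is electronic energy at B3LYP-D3(BJ)/def2-SVP in the gas phase wherever nothing else is named, with each barrier counted from the reactant at its lowest located minimum. The optimised saddle point stands at a 30.3 kcal/mol barrier in electronic energy above the reactant at its lowest located minimum at B3LYP-D3(BJ)/def2-SVP in the gas phase.

From now on we leave the structures of the saddle point and of the minima on both sides as they are and only ask for new energies on them. What does each further calculation say of the barrier? How far does each number stand from the one we have on the board?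

We go through them one by one and keep a column on the board. There we get a 31.8 kcal/mol barrier in electronic energy above the reactant at its lowest located minimum at B3LYP/6-31G(d)//B3LYP-D3(BJ)/def2-SVP in the gas phase. Below it we enter a 28.3 kcal/mol barrier in electronic energy above the reactant at its lowest located minimum at B3LYP-D3(BJ)/6-31G(d)//B3LYP-D3(BJ)/def2-SVP in the gas phase. Then we turn to the remaining entries. We write down a 38.1 kcal/mol barrier in electronic energy above the reactant at its lowest located minimum at M06-2X/def2-TZVP//B3LYP-D3(BJ)/def2-SVP in the gas phase. Beside it goes a 32.3 kcal/mol barrier in electronic energy above the reactant at its lowest located minimum at PBE0-D3(BJ)/def2-TZVP//B3LYP-D3(BJ)/def2-SVP in the gas phase. Our final entry in this column is a 37.7 kcal/mol barrier in electronic energy above the reactant at its lowest located minimum at ωB97X-D/def2-SVP//B3LYP-D3(BJ)/def2-SVP in the gas phase.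

The reaction energies get a column of their own. It opens with a reaction energy of -12.5 kcal/mol in electronic energy between the separate, relaxed molecules of the two sides at B3LYP-D3(BJ)/def2-SVP in the gas phase. In the same order as for the barriers we note a reaction energy of -10.5 kcal/mol in electronic energy between the separate, relaxed molecules of the two sides at B3LYP/6-31G(d)//B3LYP-D3(BJ)/def2-SVP in the gas phase. Then comes a reaction energy of -13.6 kcal/mol in electronic energy between the separate, relaxed molecules of the two sides at B3LYP-D3(BJ)/6-31G(d)//B3LYP-D3(BJ)/def2-SVP in the gas phase. We add a reaction energy of -11.6 kcal/mol in electronic energy between the separate, relaxed molecules of the two sides at M06-2X/def2-TZVP//B3LYP-D3(BJ)/def2-SVP in the gas phase. Under it stands a reaction energy of -13.3 kcal/mol in electronic energy between the separate, relaxed molecules of the two sides at PBE0-D3(BJ)/def2-TZVP//B3LYP-D3(BJ)/def2-SVP in the gas phase. The column closes with a reaction energy of -15.3 kcal/mol in electronic energy between the separate, relaxed molecules of the two sides at ωB97X-D/def2-SVP//B3LYP-D3(BJ)/def2-SVP in the gas phase.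

Now the shifts of the barrier, one by one in the same order. Going from B3LYP-D3(BJ)/def2-SVP to B3LYP/6-31G(d)//B3LYP-D3(BJ)/def2-SVP, in electronic energy in the gas phase, raises the barrier, counted from the reactant at its lowest located minimum, by 1.5 kcal/mol. Going from B3LYP-D3(BJ)/def2-SVP to B3LYP-D3(BJ)/6-31G(d)//B3LYP-D3(BJ)/def2-SVP, in electronic energy in the gas phase, lowers the barrier, counted from the reactant at its lowest located minimum, by 2.0 kcal/mol. Going from B3LYP-D3(BJ)/def2-SVP to M06-2X/def2-TZVP//B3LYP-D3(BJ)/def2-SVP, in electronic energy in the gas phase, raises the barrier, counted from the reactant at its lowest located minimum, by 7.8 kcal/mol. Going from B3LYP-D3(BJ)/def2-SVP to PBE0-D3(BJ)/def2-TZVP//B3LYP-D3(BJ)/def2-SVP, in electronic energy in the gas phase, raises the barrier, counted from the reactant at its lowest located minimum, by 2.0 kcal/mol. Going from B3LYP-D3(BJ)/def2-SVP to ωB97X-D/def2-SVP//B3LYP-D3(BJ)/def2-SVP, in electronic energy in the gas phase, raises the barrier, counted from the reactant at its lowest located minimum, by 7.5 kcal/mol.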